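Reacting atoms and the groups on them, as drawn: `COC(=O)[C:3](C)=[N+:7]=[N-:4].c1coc([C:8]#[N:9])n1>>COC(=O)[C@:3]1(C)[N:7]=[N:4][N:9]=[C:8]1c1ncco1`. As drawn, from left to right, this step is a 1,3-dipolar cycloaddition of a diazo compound to a nitrile. The diazo compound has everything on C3: a methyl group and a methyl ester group, with the ester's carbonyl carbon bonded straight to C3. C3 carries no hydrogen. From C3 the nitrogen chain runs to N7 and then to N4. N7 is the inner nitrogen, drawn with the formal plus charge, and N4 is the end nitrogen, drawn with the formal minus charge. In the nitrile, the cyano group is C8 triple-bonded to N9, and it sits on an oxazole ring. C8 is joined to the ring carbon that stands between the ring nitrogen and the ring oxygen. N9 is bonded to C8 alone.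

Now the bonds. The diazo compound reacts through its two ends, C3 and N4, and the nitrile through its two atoms, C8 and N9. The pairing as drawn is carbon to carbon and nitrogen to nitrogen: C3-C8 forms and N4-N9 forms, in the same step. C3-N7 drops to a single bond. C8-N9 drops from a triple to a double bond.

New in the product is a five-membered ring of C3, N7, N4, N9 and C8, with three nitrogens in a row and no formal charges left. C3 is now a stereocentre, drawn with one definite configuration, and bears the methyl group, the ester group, N7 and C8. C8 bears the oxazole ring. The ester group and the oxazole ring have no changed bond of their own. Counted from the separated molecules; in this class two molecules meet at the saddle point; all at B3LYP-D3(BJ)/def2-SVP in the gas phase, the geometries and harmonic frequencies too. Vibrations keep half a quantum each even at absolute zero: the zero-point energy; its change on the way to the saddle point goes into the barrier. The barrier goes from 15.9 kcal/mol in electronic energy to 16.8 kcal/mol with zero-point energy: by +0.9 kcal/mol. In the 47 reactions counted for this class the median correction is +1.4 kcal/mol, four in five from +0.9 kcal/mol to +1.8 kcal/mol. A margin of 0.5 kcal/mol around the electronic barrier plus 1.4 kcal/mol took in at least four in five of these reactions: keep it for a further reaction. Here: 17.3 kcal/mol by the sum, 16.8 kcal/mol by the calculation: 0.5 kcal/mol apart, inside the margin.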